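`COC(=O)[C@@:6]12C[C@@H](C3CC3)[C@@H:3]([CH:7]=[CH:2]1)[O:8][C:4]2=O`

C6-C4 and C3-O8 are the two bonds to watch in `COC(=O)[C@@:6]12C[C@@H](C3CC3)[C@@H:3]([CH:7]=[CH:2]1)[O:8][C:4]2=O>>COC(=O)[C:6]1=[CH:2][CH:7]=[CH:3][C@H](C2CC2)C1.O=[C:4]=[O:8]`. As drawn, from left to right, this step is a retro-Diels-Alder loss of carbon dioxide from the bicyclic adduct of a 2-pyrone and an alkene. The left side is one molecule, a bicycle with C6 and C3 as its bridgeheads and three bridges of two atoms each between them. One bridge is the lactone: C4, which carries a carbonyl oxygen, is bonded to C6, and O8 is bonded to C3. The second bridge is the alkene, with C2 on C6 and C7 on C3. The third bridge is a pair of saturated carbons, a methylene on C6 and, on C3, a ring carbon that carries a cyclopropyl group. C6 also carries a methyl ester group, and C3 carries a hydrogen. The right side is two molecules. One is carbon dioxide, built from C4, O8 and the carbonyl oxygen of the lactone. The other is a cyclohexadiene, a six-membered carbon ring with two double bonds in conjugation. C6-C4 breaks and C3-O8 breaks, and no link forms between atoms that were apart on the left. C2-C7 drops to a single bond, while C6-C2 and C7-C3 each rise to a double bond. O8-C4 rises to a double bond in carbon dioxide. C6 and C3 are stereocentres on the left and double-bond carbons on the right, and the ester group stands on C6, a carbon of the C6-C2 double bond. Geometries, harmonic frequencies and energies are all computed at B3LYP-D3(BJ)/def2-SVP in the gas phase; in this class one molecule becomes two; the two reaction energies told here are taken between the separate, relaxed molecules of the two sides, as the product side's energy less the reactant side's. In electronic energy the reaction energy is -8.3 kcal/mol, with zero-point energy -11.4 kcal/mol: this step's correction comes to -3.1 kcal/mol. The correction is a change in zero-point energy, the energy that every vibration keeps even at absolute zero: two molecules made from one have fewer vibrations together than the one had. Whatever the class, over 8,144 computed steps in which one molecule becomes two, the largest with 24 non-hydrogen atoms, the corrections centre on a median of -3.8 kcal/mol, with four in five between -5.0 kcal/mol and -2.4 kcal/mol; so a step of no known class is estimated by its electronic reaction energy less 3.8 kcal/mol, with 1.4 kcal/mol as the margin. Narrowed to this class (384 counted steps) the median correction is -3.6 kcal/mol and four in five fall between -3.8 kcal/mol and -3.1 kcal/mol; the step told here stands at the upper end of that range. On a further step of the class the estimate of the reaction energy with zero-point energy is its electronic reaction energy less 3.6 kcal/mol, give or take 0.5 kcal/mol, as far as that range reaches from the median; a margin here is on the correction alone, not on the reaction energy's own accuracy. For this step the count of molecules alone leads to -12.1 kcal/mol, the calculation to -11.4 kcal/mol: a gap of 0.7 kcal/mol, inside the count's margin of 1.4 kcal/mol. The class's rule on this step: -8.3 kcal/mol less 3.6 kcal/mol gives -11.9 kcal/mol, 0.5 kcal/mol from the computed -11.4 kcal/mol, inside the class's margin of 0.5 kcal/mol; on this step the class's rule is the closer of the two.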